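`C[CH:8]=[O:7].C/[CH:6]=[CH:1]/N`

Notes to self on the four reacting atoms, C1, C6, O7 and C8. At the saddle point these reacting atoms form a ring of four atoms, and all the bond changes of the step happen inside it.

The partners are `C[CH:8]=[O:7]` and `C/[CH:6]=[CH:1]/N`. The aldehyde brings the carbonyl pair C8 and O7, with a methyl group on C8. The other partner brings the alkene pair C1 and C6; the amino group stands on C1 and a methyl group on C6. The product is `C[CH:8]1[O:7][CH:6](C)[CH:1]1N`, a saturated ring with one oxygen atom. Reading the drawn structures: C8-C1 forms and O7-C6 forms. C1-C6 drops to a single bond, and C8-O7 drops to a single bond. So the carbonyl carbon ends up joined to the carbon that bears the amino group, and the oxygen to the carbon that bears the methyl group.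

The saddle point and the minima on both sides were optimised at B3LYP-D3(BJ)/def2-SVP; every other level here is a single point on those geometries. The open questions: how high is the barrier at the geometry's own level? What does each of the other levels give for it? By how much does each differ from the geometry's own level, and which way?

Convention before any energy, so I do not mix things up later: the level is B3LYP-D3(BJ)/def2-SVP in the gas phase and the energies are given in electronic energy, unless something else is named; a barrier is counted from the separated molecules.

For the climb to this saddle point the calculation gives a barrier of 56.2 kcal/mol in electronic energy above the separated molecules at B3LYP-D3(BJ)/def2-SVP in the gas phase. Staying with the same basis set, the next entry is a barrier of 61.5 kcal/mol in electronic energy above the separated molecules at B3LYP/def2-SVP//B3LYP-D3(BJ)/def2-SVP in the gas phase. Then come the two remaining single points, taken one after another. One of them yields a barrier of 58.0 kcal/mol in electronic energy above the separated molecules at M06-2X/def2-TZVP//B3LYP-D3(BJ)/def2-SVP in the gas phase. For the other I have a barrier of 56.1 kcal/mol in electronic energy above the separated molecules at ωB97M-V/def2-TZVP//B3LYP-D3(BJ)/def2-SVP in the gas phase.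

Now the shifts against the geometry's own level, same order of levels. In electronic energy in the gas phase, the change from B3LYP-D3(BJ)/def2-SVP to B3LYP/def2-SVP//B3LYP-D3(BJ)/def2-SVP raises the barrier, counted from the separated molecules, by 5.3 kcal/mol. In electronic energy in the gas phase, the change from B3LYP-D3(BJ)/def2-SVP to M06-2X/def2-TZVP//B3LYP-D3(BJ)/def2-SVP raises the barrier, counted from the separated molecules, by 1.8 kcal/mol. In electronic energy in the gas phase, the change from B3LYP-D3(BJ)/def2-SVP to ωB97M-V/def2-TZVP//B3LYP-D3(BJ)/def2-SVP moves the barrier, counted from the separated molecules, by 0.1 kcal/mol, which counts as about the same.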